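Start with what the forecaster could see, and what it had no access to. It saw the reactant `O=[CH:6][O:2][CH:7]1[CH2:4][CH2:3]1`, the two products `O=[CH2:6]` and `[O:2]=[CH:7][CH:3]=[CH2:4]`, and the list of bonds that change. It saw no number of the calculation. You can read the same things off the drawing yourself. The reactant is a formate ester whose oxygen O2 sits on C7 of a three-membered carbon ring made of C7, C4 and C3. H3 is bonded to C3. Between reactant and products, C6-H3 forms, while C3-H3, C7-C4 and C6-O2 break. In the products C4-C3 rises to a double bond and O2-C7 rises to a double bond.

How did the forecast get from there to a barrier? The forecaster reasoned that the small ring should open readily. It expected the new carbon-oxygen double bond to help as well. On the other side, the forecaster argued that a carbon should be a poorer place for a hydrogen to land than an oxygen. It also thought that a ring carbon would grip its hydrogen firmly. Weighing these, the forecaster judged that the barrier should be neither small nor extreme.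

And the look of the transition state? The forecaster reasoned that a reaction it expected to release energy should not have a late transition state. It argued that four bonds moving at once should keep it from being early. The forecaster pictured C3-H3 as clearly stretched and C6-O2 as well extended, and it expected a central transition state.

Bond orders (Wiberg, IAO basis) and IAO charges are ours, at B3LYP-D3(BJ)/def2-SVP on the geometries of the data set of Grambow, Pattanaik and Green, as is any energy named at that level. The saddle point and the energies at B97-D3/def2-mSVP are that set's own: electronic energies in the gas phase, each side as the set optimised it, the molecules of a side together as one complex. The set checked that the motion of the imaginary mode fits the bonds that change, and it reports no path followed down from the saddle point.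

Now take the bonds one at a time, setting the reactant beside the saddle point. What about the hydrogen? The optimised structures show C3-H3 at 1.09 Å in the reactant and C3-H3 at 1.23 Å at the transition state. On that length, the forecast of 1.38 Å for C3-H3 came out 0.15 Å too long, which counts as a hit. The partner bond of the hydrogen is C6-H3, and here C3-H3 at the transition state, 1.23 Å, is shorter than C6-H3, 1.65 Å.

Next look at the ester bond. In the calculation you find C6-O2 at 1.36 Å in the reactant and C6-O2 at 1.81 Å at the transition state. The forecast of 1.95 Å for C6-O2 came out 0.14 Å too long, which counts as a hit.

What of the ring bond? The geometries have C7-C4 at 1.49 Å in the reactant and C7-C4 at 2.23 Å at the transition state. The two bonds that gain double-bond character appear as C4-C3 with a bond order of 1.25 and O2-C7 with a bond order of 1.52.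

How far has each bond come at the saddle point? For the two bonds to hydrogen, C6-H3 stands at 27% of its change in bond order, and C3-H3 stands at 32% of its change in bond order. For the two bonds between heavy atoms, C7-C4 stands at 71% of its change in bond order, and C6-O2 stands at 56% of its change in bond order. Comparing the ring bond with the hydrogen's old bond, at the transition state, C3-H3 is less advanced than C7-C4. On average the four forming and breaking bonds stand at 47% of their change in bond order at the transition state. As to where that places the saddle point, the blind forecast that the transition state would be central holds: the transition state is central.

Do the charges shift between the two pictures? At the methylene carbon of the ring the analysis gives C4 with a charge of -0.27 e in the reactant and C4 with a charge of -0.40 e at the transition state. At the formyl carbon it gives C6 with a charge of 0.39 e in the reactant and C6 with a charge of 0.26 e at the transition state.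

Now the energies. Between the two sides the data set has a reaction energy of 18.8 kcal/mol. At this level, with the products as one complex, the forecaster's guess that the reaction would release energy does not hold. For the way back you have a 50.4 kcal/mol reverse barrier above the products' complex. How high is the forward climb? The saddle point stands for a 69.3 kcal/mol barrier above the reactant. Regarding this height, the blind forecast of 52.0 kcal/mol for the barrier came out 17.3 kcal/mol too low.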